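The step under discussion is `c1cc([C:5]([CH2:4][O:7][CH:2]=[CH2:1])=[CH2:8])co1>>c1cc([C:5](=[CH2:4])[CH2:8][CH2:1][CH:2]=[O:7])co1`, and the groups on its reacting atoms can be read directly from the drawing. C5 carries the furan ring, attached through a ring carbon that has no bond to the ring oxygen. C5 also holds a double bond to the terminal methylene C8 and a single bond to the methylene C4. C4 bears the oxygen O7, and O7 is bound to C2, a carbon with one hydrogen that is double-bonded to the terminal methylene C1. The chain therefore runs C8, C5, C4, O7, C2, C1: six atoms in a row, with a double bond at each end and the single bond O7-C4 in the middle. Apart from the furan ring on C5, the chain carries only hydrogens.

Setting the two sides against each other gives the changes in bonding. C1-C8 forms between the two ends of the chain, and O7-C4 breaks in the middle of it. C2-O7 rises to a double bond, which makes C2 the aldehyde carbon of the product, and C1-C2 drops to a single bond. C4-C5 rises to a double bond, and C5-C8 drops to a single bond. One bond thus forms and one breaks, and none of the bonds of the furan ring changes. In the product, C5 still bears the furan ring, C4 is now the terminal methylene, and C8 and C1 link C5 to the aldehyde group.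

The drawn structures state which bonds change; they do not state how high the barrier to that change lies. In the calculation, the reacting atoms C1, C2, O7, C4, C5 and C8 form a ring of six atoms at the saddle point, in the shape of a chair. All the energies below belong to this one saddle point and the minima on either side of it.

Energies are electronic, at B3LYP-D3(BJ)/def2-SVP; the barrier is counted from the minimum at the reactant end of the path; each number in a solvent rests on single points at the gas-phase geometries and is set against the gas phase; 0.5 kcal/mol or less counts as about the same. For this rearrangement the calculation gives a barrier of 27.8 kcal/mol in the gas phase. The conductor-like model lowers the barrier by 0.6 kcal/mol in acetonitrile and lowers it by 0.3 kcal/mol in toluene: the second counts as about the same as in the gas phase. SMD lowers the barrier by 0.7 kcal/mol in acetonitrile and lowers it by 0.7 kcal/mol in toluene. For each solvent the two continuum models, the conductor-like one and SMD, give barriers within 0.5 kcal/mol of each other. By charge is meant the IAO charge. The labelled atoms are, as drawn, the methylene carbons C1, C4 and C8, the carbon C2, the ring-bearing carbon C5 and the oxygen O7, and at them C1-C8 forms, O7-C4 breaks, C2-O7 and C4-C5 rise to double bonds, and C1-C2 and C5-C8 drop to single bonds. Signs aside, the labelled atoms bear 0.12 e more charge at the transition state than at the reactant end of the path. Take 100 steps computed alike whose labelled atoms bear over 0.10 e more charge, signs aside, at the transition state: acetonitrile in the conductor-like model lowers the barrier in 64 of them, leaves it about the same in 20 and raises it in 16; this step is among the 64 with the lower barrier; in SMD acetonitrile lowers this step's barrier.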